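I begin with what is drawn. The reactant `O[C:7]1([OH:1])CN[C:3](=[O:5])[NH:8]1` is a five-membered ring. C7 is a ring carbon with two hydroxyl groups on it; one of them is O1 with its hydrogen H1. C7 is also bonded to the ring nitrogen N8 and to a methylene group. N8 bears one hydrogen and is bonded to C3. C3 is a carbonyl carbon, double-bonded to O5, with a second ring nitrogen on its other side.

Now the product, `[H]/[N:8]=[C:3](/NC[C:7](O)=[O:1])[OH:5]`. It is an open chain, one molecule. C7 has become the carbon of a carboxylic acid group. C3 has a hydroxyl group, made of O5 and the former H1, and a double bond to N8.

I list the changes. O1-H1 breaks. O5-H1 forms. C7-N8 breaks, and that opens the ring. C7-O1 rises to a double bond. N8-C3 rises to a double bond. C3-O5 drops to a single bond. The six reacting atoms H1, O1, C7, N8, C3 and O5 form a ring at the transition state.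

What would one guess from the structures alone? The forecaster pictured H1 handed between the two oxygens while the bond from C7 to nitrogen gives way. The forecaster reasoned that both oxygens are weakly basic, and it reasoned that a sigma bond must go in the same step. It expected this to cost energy without making the step prohibitive. For the geometry, the forecaster expected the old bond to H1 to be stretched and the new one partly made. It guessed that the departing bond would be the one further along.

I look at the saddle point itself, beginning with the distances. The calculation gives O5-H1 at 1.63 Å and O1-H1 at 1.03 Å and C7-N8 at 2.30 Å at the transition state. On the new bond to H1: the forecast of 1.25 Å for O5-H1 came out 0.38 Å too short. On the old one: the forecast of 1.20 Å for O1-H1 came out 0.17 Å too long.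

How far has each bond come? I need a yardstick: by bond order is meant the Wiberg bond order in the IAO basis, by charge the IAO charge, at B3LYP-D3(BJ)/def2-SVP on the data set's geometries. For the hydrogen, O1-H1 has made 22% of its change in bond order at the transition state, and O5-H1 has made 19% of its change in bond order. On which of these two is further along: the blind forecast that O1-H1 would be further along than O5-H1 at the transition state does not hold: at the transition state, O1-H1 and O5-H1 are about equally far along. For the ring bond, C7-N8 has made 73% of its change in bond order at the transition state. I set it against the hydrogen's bonds: C7-N8 is further along than O1-H1 at the transition state, and at the transition state, C7-N8 is further along than O5-H1.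

Where does the charge sit in this picture? On the two atoms of the opening ring bond the calculation gives a charge of 0.52 e on C7 at the transition state and a charge of -0.58 e on N8. The oxygen that is to receive H1 shows a charge of -0.55 e on O5.

What about the saddle point as a whole? Averaged, the three forming and breaking bonds have made 38% of their change in bond order on average. The calculation's classification follows: this is an early transition state.

Now the energies. My convention: what follows is electronic energy at B3LYP-D3/TZVP in the gas phase wherever nothing else is named, with each barrier counted from the reactant as the data set optimised it on its own. The energies are the RGD1 data set's own, at B3LYP-D3/TZVP; the set assigned the saddle point to this reaction with a trained classifier and reports no path followed from it at a DFT level; bond orders and charges are ours, at B3LYP-D3(BJ)/def2-SVP on the data set's geometries. For the climb the calculation gives a 59.2 kcal/mol barrier in electronic energy at B3LYP-D3/TZVP in the gas phase (above the reactant as the data set optimised it on its own). On the height: the blind forecast of 31.0 kcal/mol for the barrier in electronic energy at B3LYP-D3/TZVP in the gas phase (above the reactant as the data set optimised it on its own) came out 28.2 kcal/mol too low. How do the two sides compare? The calculation gives a reaction energy of 4.6 kcal/mol in electronic energy at B3LYP-D3/TZVP in the gas phase (between the molecules of the two sides, each as the data set optimised it on its own). For the way back it gives a reverse barrier of 54.6 kcal/mol in electronic energy at B3LYP-D3/TZVP in the gas phase (above the product as the data set optimised it on its own).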